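The starting structures are `C=C[N:5]=[N+:7]=[N-:3]` and `C1COC(C[C:6]#[CH:1])O1`. In `C=C[N:5]=[N+:7]=[N-:3]`, a vinyl group sits on N5, and a chain of three nitrogen atoms runs from N5 through N7 to N3, which carries no further group. In `C1COC(C[C:6]#[CH:1])O1`, C1 and C6 are joined by a triple bond; C1 bears a hydrogen atom and C6 bears a methylene group. That methylene group leads on to a carbon atom held between two oxygen atoms. This carbon atom belongs to a five-membered ring, closed by two further carbon atoms.

The whole change as drawn is `C=C[N:5]=[N+:7]=[N-:3].C1COC(C[C:6]#[CH:1])O1>>C=C[n:5]1[n:7][n:3][c:6](CC2OCCO2)[cH:1]1`. As drawn, from left to right, this step is a 1,3-dipolar cycloaddition of an azide to an alkyne. Two bonds form: N5-C1 and N3-C6. N5 and C1 lie in different molecules as drawn, and so do N3 and C6. In the product, N5 is bonded to the vinyl group, N7 and C1, and C6 is bonded to N3, C1 and the methylene group. The new ring holds five atoms, three of them nitrogen. The double bond of the vinyl group and the two oxygen atoms of the other ring appear unchanged on the product side.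

The path can now be followed from the reactant end. Here the level is B3LYP-D3(BJ)/def2-SVP in the gas phase, energies are told in electronic energy and a barrier is measured from the complex of the two partners, save where something else is named. Charges are IAO charges and bond orders are Wiberg bond orders in the IAO basis.

The atoms to watch are N5 with C1, and N3 with C6. At 24% of the stretch of the path in which the bonds change, the electronic energy at B3LYP-D3(BJ)/def2-SVP in the gas phase is 22.2 kcal/mol above the complex of the two partners, with N5-C1 at 2.28 Å (bond order 0.19), N3-C6 at 2.25 Å (0.21).

Where does the transition state lie? The transition state lies at 31% of the stretch of the path in which the bonds change.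

How high is that saddle point? The step carries a 22.7 kcal/mol barrier in electronic energy above the complex of the two partners at B3LYP-D3(BJ)/def2-SVP in the gas phase. Beside it stands a 25.9 kcal/mol barrier in electronic energy above the complex of the two partners at ωB97M-V/def2-TZVP//B3LYP-D3(BJ)/def2-SVP in the gas phase.

How far have N5-C1 and N3-C6 come at the saddle point? The two forming bonds have made 22% of their change in bond order at the transition state, on average: by that measure (under 40% early, over 60% late) it is early; where it lies on the way, in per cent of the stretch, is another measure.

Which lengths and bond orders do N5-C1 and N3-C6 reach near the close of the stretch? At 99% of the stretch of the path in which the bonds change, the electronic energy at B3LYP-D3(BJ)/def2-SVP in the gas phase is 41.9 kcal/mol below the complex of the two partners, with N5-C1 at 1.46 Å (bond order 1.16), N3-C6 at 1.39 Å (1.25). At 99% of that stretch the path is not yet at its end: the energy there lies 23.5 kcal/mol above the minimum at the product end of the path. The step as a whole comes with a reaction energy of -65.4 kcal/mol in electronic energy between the minima at the two ends of the path at B3LYP-D3(BJ)/def2-SVP in the gas phase.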